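On seeing `C[C:6](C)=[CH:5]N.C[C:4](C)=[NH:7]>>C[C:4]1(C)[NH:7][CH:5](N)[C:6]1(C)C`, the forecaster thought of an enamine adding across an imine to close a four-membered ring. Partner A is `C[C:6](C)=[CH:5]N`, which bears C5 and C6, and partner B is `C[C:4](C)=[NH:7]`, which bears C4 and N7. Read off the drawing, C6 carries two methyl groups and C5 carries the amino group, while C4 carries two methyl groups of its own. Two bonds form, C4-C6 and N7-C5, and they close a ring of one nitrogen and three carbons. C6-C5 drops to a single bond, and C4-N7 drops to a single bond as well. No atom leaves, so everything drawn on the left ends up in the product.

The forecaster reasoned that a thermal union of two double bonds would get no help from its cyclic frame. It reasoned that the step would have to lean on polarity instead. The forecaster expected the amino group on C5 to push electron density onto C6, and it judged the imine carbon C4 to be the electrophilic end of its double bond. On that picture, C4-C6 should form first and N7 should only begin to swing toward C5. By then C5 should carry iminium character and should welcome the lone pair on N7. At the saddle point C4-C6 should be the shorter of the two bonds, and N7-C5 should stay noticeably longer. The forecaster argued that the four methyl groups meeting at C4-C6 would push the barrier up. It argued that the lagging bond would add little stabilisation at the top. The forecaster expected the polar push of the amino group and the imine to pay back part of that cost. The transition state as a whole should sit midway between reactants and product.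

Now to the optimised structures. The path runs in one stage. The saddle point on that path carries a single imaginary frequency of 1016i cm-1. C4-C6 makes up 52% of the stretching of the two forming bonds in the imaginary mode, and N7-C5 makes up 48% of the stretching of the two forming bonds in the imaginary mode.

Next come the distances at the saddle point. The bond between the two methyl-bearing carbons shows C4-C6 measuring 2.08 Å at the transition state. The forecast of 2.15 Å for C4-C6 was 0.07 Å too long, which counts as a hit. The ring nitrogen and the carbon with the amino group stand apart with N7-C5 measuring 2.19 Å. The forecast of 2.45 Å for N7-C5 was 0.26 Å too long. In the finished ring the two new bonds come to C4-C6 measuring 1.59 Å at the product end of the path and N7-C5 measuring 1.50 Å.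

How far have the bonds come at the top of the path? By bond order is meant the Wiberg bond order in the IAO basis, by charge the IAO charge, at B3LYP-D3(BJ)/def2-SVP. The calculation has a bond order of 0.42 for C4-C6 at the transition state and a bond order of 0.26 for N7-C5. The two old double bonds stand at a bond order of 1.11 for C6-C5 and a bond order of 1.29 for C4-N7. C4-C6 has made 44% of its change in bond order, and N7-C5 has made 27% of its change in bond order. The pair of new bonds shows a synchronicity of 0.76 at the transition state. The two forming bonds have made 36% of their change in bond order on average at the transition state. The blind forecast that the transition state would be central does not hold: the transition state is early.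

Electrons move between the molecules on the way up. Partner A has given up 0.26 e of charge at the transition state, and partner B has taken up 0.26 e of charge at the transition state. For C5 the path runs from a charge of -0.04 e on C5 at the reactant end of the path to a charge of 0.17 e on C5 at the transition state. For N7 it runs from a charge of -0.45 e on N7 at the reactant end of the path to a charge of -0.67 e on N7 at the transition state.

The frontier orbitals of the two molecules are the next thing a chemist asks about. Partner A has the HOMO of partner A at -5.1 eV at B3LYP-D3(BJ)/def2-SVP and the LUMO of partner A at 1.3 eV at B3LYP-D3(BJ)/def2-SVP. Partner B has the HOMO of partner B at -6.9 eV at B3LYP-D3(BJ)/def2-SVP and the LUMO of partner B at 0.2 eV at B3LYP-D3(BJ)/def2-SVP. The gap from the HOMO of partner B to the LUMO of partner A at B3LYP-D3(BJ)/def2-SVP, 8.2 eV, is larger than the gap from the HOMO of partner A to the LUMO of partner B at B3LYP-D3(BJ)/def2-SVP, 5.3 eV.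

Then comes the bill in energy. What follows is electronic energy at ωB97M-V/def2-TZVP on geometries from B3LYP-D3(BJ)/def2-SVP in the gas phase wherever nothing else is named, with each barrier counted from the separated molecules. What does it cost to bend each molecule into the shape it has at the top? The electronic distortion energy of partner B at B3LYP-D3(BJ)/def2-SVP in the gas phase, 17.4 kcal/mol, is smaller than that of partner A, 21.7 kcal/mol. The 21.7 kcal/mol of electronic energy to distort partner A, the 17.4 kcal/mol of electronic energy to distort partner B and the electronic interaction energy of 11.5 kcal/mol between them add up to the barrier of 50.6 kcal/mol in electronic energy above the separated molecules at B3LYP-D3(BJ)/def2-SVP in the gas phase.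

That leaves the height of the climb itself. The barrier in electronic energy above the separated molecules in the gas phase, always with the saddle point and the minima on both sides as optimised at B3LYP-D3(BJ)/def2-SVP, comes to 50.6 kcal/mol at B3LYP-D3(BJ)/def2-SVP, 54.9 kcal/mol at M06-2X/def2-TZVP and 54.1 kcal/mol at ωB97M-V/def2-TZVP. The blind forecast of 32.0 kcal/mol for the barrier in electronic energy above the separated molecules at ωB97M-V/def2-TZVP//B3LYP-D3(BJ)/def2-SVP in the gas phase was 22.1 kcal/mol too low.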